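Which bonds have to be made and which broken in `N/[N:6]=[CH:3]\N[NH:9][CH:2]=O>>N[N:6]([CH:2]=O)[CH:3]1N[NH:9]1`? Two bonds form, N9-C3 and C2-N6. N9-C2 breaks, and C3-N6 drops to a single bond. A careful reader checks this against the drawing. In the reactant the formyl group stands on N9, and N9 is linked through one further nitrogen to C3. In the product C2 stands on N6, and C3, N9 and that further nitrogen close a three-membered ring. So C2 exchanges N9 for N6 as its partner, all in the same step. At the saddle point the reacting atoms N9, C3, N6 and C2 form a ring of four atoms.

What has to be known next is where the geometries come from. The saddle point and the minima on both sides were optimised at B3LYP-D3(BJ)/def2-SVP, and each of the other two levels is a single point on those geometries. Energies are given in electronic energy at B3LYP-D3(BJ)/def2-SVP in the gas phase, unless something else is named, and a barrier is counted from the minimum at the reactant end of the path. How high is this saddle point? Can one height be quoted for this step at all, or does each height belong to its level? How far apart do the levels put it? The differences come first, starting with M06-2X/def2-TZVP: set against B3LYP-D3(BJ)/def2-SVP, M06-2X/def2-TZVP//B3LYP-D3(BJ)/def2-SVP lowers the barrier, counted from the minimum at the reactant end of the path, by 6.0 kcal/mol, both in electronic energy in the gas phase. The second single point is at ωB97M-V/def2-TZVP: set against B3LYP-D3(BJ)/def2-SVP, ωB97M-V/def2-TZVP//B3LYP-D3(BJ)/def2-SVP lowers the barrier, counted from the minimum at the reactant end of the path, by 6.5 kcal/mol, both in electronic energy in the gas phase. Those are differences, and a sceptic asks for the heights behind them. On the geometries optimised at B3LYP-D3(BJ)/def2-SVP, the saddle point's and those of the minima on both sides, the barrier in electronic energy above the minimum at the reactant end of the path in the gas phase comes to 79.3 kcal/mol at B3LYP-D3(BJ)/def2-SVP, 73.4 kcal/mol at M06-2X/def2-TZVP and 72.9 kcal/mol at ωB97M-V/def2-TZVP.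

A further question remains: what separates the two ends of the path, and what does each level say about it? The geometries' own level brings a 22.4 kcal/mol reaction energy in electronic energy between the minima at the two ends of the path at B3LYP-D3(BJ)/def2-SVP in the gas phase. Next comes a 15.3 kcal/mol reaction energy in electronic energy between the minima at the two ends of the path at M06-2X/def2-TZVP//B3LYP-D3(BJ)/def2-SVP in the gas phase. The third answer is a 16.4 kcal/mol reaction energy in electronic energy between the minima at the two ends of the path at ωB97M-V/def2-TZVP//B3LYP-D3(BJ)/def2-SVP in the gas phase.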